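Look at the reactant `[H]/[N:6]=[C:8](\C)[CH:1](C)[CH:9](N)[NH2:2]` and read off what sits where. C8 carries a methyl group and is doubly bonded to N6, which bears one hydrogen. C1, next to it, carries a methyl group as well and is joined to C9. C9 holds two amino groups; one of them is N2, and H2 is a hydrogen on N2. Count round with me: N6, C8, C1, C9, N2, H2. These reacting atoms form a ring of six atoms at the transition state.

What has to happen? The products are `C/[C:8]([NH2:6])=[CH:1]\C` and `[H]/[N:2]=[CH:9]/N`. The bond N6-H2 forms. The bond H2-N2 breaks, and C1-C9 breaks too, which splits the molecule in two. C9-N2 rises to a double bond, C8-C1 rises to a double bond, and C8-N6 drops to a single bond.

Before any number, hear what a forecaster made of the drawings alone. The forecaster reasoned that the amino group left on C9 would stabilise the emerging double bond to N2 and so make the cleavage of C1-C9 cheaper. It reasoned that the lone pair on N6 should pick up H2 with ease. The barrier should therefore lie below that of an all-carbon relative. On timing, the forecaster thought that H2-N2 would begin to stretch before N6-H2 had meaningfully formed, so that H2-N2 would change earlier. The forecaster assumed that the products would lie only mildly above the reactant, and it concluded that the transition state should sit midway. It expected a single stage with no intermediate-like plateau.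

Now walk the path with me. Two conventions come at the start. For the energies, barriers are counted from the minimum at the reactant end of the path; unless something else is named they are given in electronic energy, in the gas phase, at B3LYP-D3(BJ)/def2-SVP. For the bonds, by bond order is meant the Wiberg bond order in the IAO basis, by charge the IAO charge.

Where do the atoms stand at the reactant end of the stretch? Keep your eye on H2 and its two nitrogen neighbours, and on the carbon-carbon link: at 2% of the stretch of the path in which the bonds change the electronic energy at B3LYP-D3(BJ)/def2-SVP in the gas phase is 5.0 kcal/mol above the minimum at the reactant end of the path, with N6-H2 at 1.88 Å (bond order 0.08), H2-N2 at 1.03 Å (0.85), C1-C9 at 1.70 Å (0.85).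

Where is the top? In the calculation, the transition state lies at 61% of the stretch of the path in which the bonds change. How high is it? The climb comes out as a 25.0 kcal/mol barrier in electronic energy above the minimum at the reactant end of the path at B3LYP-D3(BJ)/def2-SVP in the gas phase. On the same geometries the second level yields a 34.0 kcal/mol barrier in electronic energy above the minimum at the reactant end of the path at ωB97M-V/def2-TZVP//B3LYP-D3(BJ)/def2-SVP in the gas phase. On the height, then: the blind forecast of 32.0 kcal/mol for the barrier in electronic energy above the minimum at the reactant end of the path at B3LYP-D3(BJ)/def2-SVP in the gas phase was 7.0 kcal/mol too high.

What about the place of that top among the bond changes? The blind forecast that the transition state would be central holds: judged by how far the bond changes have come, the transition state is central.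

Next, look beyond the summit and ask again which nitrogen H2 belongs to and what remains between C1 and C9: at 76% of the stretch of the path in which the bonds change the electronic energy at B3LYP-D3(BJ)/def2-SVP in the gas phase is 17.1 kcal/mol above the minimum at the reactant end of the path, with N6-H2 at 1.05 Å (bond order 0.73), H2-N2 at 1.57 Å (0.18), C1-C9 at 2.36 Å (0.14).

Now the two bonds to H2. For the bond being made, N6-H2 reaches half of its change at 63% of the stretch of the path in which the bonds change. For its partner, H2-N2 reaches half of its change at 63% of that stretch. As for the sequence, the blind forecast that H2-N2 would change before N6-H2 along the path does not hold: along the path H2-N2 and N6-H2 change together.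

One question is left: does the path pause anywhere between its ends? The forecast that the path would run in one stage holds: the path runs in one stage.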